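Let us start with the bonds, and you can follow them on `C=[C:3]([CH:1]=O)[C:2](=O)[OH:9]`. One new bond, C1-O9, forms. Two bonds go: C3-C1 breaks, and C2-O9 breaks. What does that mean in groups? C1 is the carbon of the formyl group, which hangs on C3. O9 is the hydroxyl oxygen of the acid group, which hangs on C2, and C2 is itself bonded to C3. So the hydroxyl group leaves its acid carbon and ends up on the formyl carbon, while the formyl carbon lets go of C3. The piece that departs is `O=CO`. What stays is `C=[C:3]=[C:2]=O`, in which C2-C3 rises to a double bond.

How many atoms take part at the saddle point? Count them with me: C1, C3, C2 and O9. At the saddle point these reacting atoms form a ring of four atoms.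

The saddle point and the minima on both sides of it were optimised at B3LYP-D3(BJ)/def2-SVP. Every other level you will hear about is a single point on those geometries. That leaves you with open questions. How high is the barrier at the geometry's own level? What do the other levels make of it? What does the dispersion term do? How does the barrier move when you change the level?

You need a convention before any energy is named: energies are given in electronic energy at B3LYP-D3(BJ)/def2-SVP in the gas phase, unless something else is named, and a barrier is counted from the minimum at the reactant end of the path.

Now the barriers, one level after another. The calculation gives the following account of the climb: the barrier in electronic energy above the minimum at the reactant end of the path in the gas phase, always with the saddle point and the minima on both sides as optimised at B3LYP-D3(BJ)/def2-SVP, comes to 75.9 kcal/mol at B3LYP-D3(BJ)/def2-SVP, 75.6 kcal/mol at B3LYP/def2-SVP, 76.2 kcal/mol at M06-2X/def2-TZVP and 75.0 kcal/mol at ωB97M-V/def2-TZVP.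

The reaction energies deserve a paragraph of their own. At the geometry's own level the calculation gives a reaction energy in electronic energy between the minima at the two ends of the path at B3LYP-D3(BJ)/def2-SVP in the gas phase that comes to 44.1 kcal/mol. With the dispersion term left out it gives a reaction energy in electronic energy between the minima at the two ends of the path at B3LYP/def2-SVP//B3LYP-D3(BJ)/def2-SVP in the gas phase that comes to 42.3 kcal/mol. Next the calculation gives a reaction energy in electronic energy between the minima at the two ends of the path at M06-2X/def2-TZVP//B3LYP-D3(BJ)/def2-SVP in the gas phase that comes to 43.2 kcal/mol. Then it gives a reaction energy in electronic energy between the minima at the two ends of the path at ωB97M-V/def2-TZVP//B3LYP-D3(BJ)/def2-SVP in the gas phase that comes to 45.0 kcal/mol.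

Now the shifts, in the same order. As for dispersion, at B3LYP-D3(BJ)/def2-SVP, in electronic energy, the D3(BJ) dispersion term moves the barrier, counted from the minimum at the reactant end of the path, by 0.3 kcal/mol, which counts as about the same. And the two remaining levels? The calculation finds that going from B3LYP-D3(BJ)/def2-SVP to M06-2X/def2-TZVP//B3LYP-D3(BJ)/def2-SVP, in electronic energy in the gas phase, moves the barrier, counted from the minimum at the reactant end of the path, by 0.3 kcal/mol, which counts as about the same. It also finds that going from B3LYP-D3(BJ)/def2-SVP to ωB97M-V/def2-TZVP//B3LYP-D3(BJ)/def2-SVP, in electronic energy in the gas phase, moves the barrier, counted from the minimum at the reactant end of the path, by 0.9 kcal/mol, which counts as about the same.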